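What could the forecaster see, and what not? It saw the two reactants, `[C-:9]#[O+:8]` and `[H]/[N:2]=[C:5](/N)[CH3:4]`, the product `N[C:5]([NH:2][CH:9]=[O:8])=[CH2:4]`, and the list of bonds that change. It saw no length, no bond order and no energy of the calculation.

What do the drawn structures say by themselves? C9-H4 forms and N2-C9 forms, while C4-H4 breaks. In the reactant N2 and C5 share a double bond and C4 is a methyl carbon; in the product N2 carries the formyl group and C4 is a terminal methylene carbon. The reacting atoms C9, N2, C5, C4 and H4 make up a ring of five atoms at the transition state.

How did the forecaster arrive at a barrier? The forecaster reasoned, mistakenly, that the methyl hydrogen has no acidifying group next to it; the methyl is in fact attached to the amidine C=N, a mildly acidifying group. On that mistaken premise it thought that H4 would have to go over as a hydride-like species onto a carbon poorly prepared to accept it. The forecaster judged carbon monoxide to be a poor electrophile toward a neutral imine nitrogen. From both points it expected a high barrier.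

What geometry did it picture? The forecaster expected the nitrogen attack on C9 to be considerably advanced. It expected the breaking bond from C4 to H4 to be stretched, with H4 about equally distant from the two carbons. The forecaster argued that the amino group on C5 would stabilise positive character on the amidine carbon, and that this would keep the transition state near the middle; its guess was central.

Bond orders (Wiberg, IAO basis) and IAO charges are ours, at B3LYP-D3(BJ)/def2-SVP on the geometries of the RGD1 data set. The saddle point and the energies are that set's own: electronic energies at B3LYP-D3/TZVP in the gas phase, each side as the set optimised it, each molecule on its own. The set assigned the saddle point to this reaction with a trained classifier, and it reports no path followed from it at a DFT level.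

How close are nitrogen and the incoming carbon at the saddle point? The optimised structure has an N2-C9 distance of 1.91 Å at the transition state. The forecast of 1.75 Å for N2-C9 was 0.16 Å too short.

Where does the hydrogen sit between its two carbons? On the methyl side the calculation finds a C4-H4 distance of 1.54 Å. On that length, the forecast of 1.38 Å for C4-H4 was 0.16 Å too short. On the other side of H4 there is a C9-H4 distance of 1.36 Å.

How far has each bond come in bond order? For the hydrogen's two bonds, C4-H4 has made 65% of its change in bond order, and C9-H4 has made 60% of its change in bond order. C4-H4 and C9-H4 are about equally far along at the transition state. For the bond to nitrogen, N2-C9 has made 42% of its change in bond order at the transition state. The bonds that only change their order show a C5-C4 bond order of 1.36 and an N2-C5 bond order of 1.29, with a C9-O8 bond order of 2.20.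

What does this mean for the look of the whole? On average the three forming and breaking bonds stand at 56% of their change in bond order, and the bond orders yield a synchronicity of 0.88 at the transition state. The blind forecast that the transition state would be central holds: this is a central transition state.

How do the two sides compare in energy? The step has a reaction energy that comes to -5.5 kcal/mol. The way back has a reverse barrier above the product that comes to 56.4 kcal/mol.

And how high is the forward climb? The saddle point stands as a 50.9 kcal/mol barrier above the separate reactants. The blind forecast of 38.0 kcal/mol for the barrier was 12.9 kcal/mol too low.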